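Student: Here is my step, `C/[C:4](=[CH:9]/[C:3](C(F)(F)F)=[O:1])[O:6][C:5](=O)c1ccccc1F>>C[C:4](/[CH:9]=[C:3](/C(F)(F)F)[O:1][C:5](=O)c1ccccc1F)=[O:6]`: what barrier does it have in two kinds of calculation, and what do I allow for on a next step of its class?

Tutor: In `C/[C:4](=[CH:9]/[C:3](=[O:1])C(F)(F)F)[O:6][C:5](=O)c1ccccc1F`, C4 carries a methyl group, a double bond to C9 and a single bond to O6. C9 carries one hydrogen and a single bond to C3. C3 carries the trifluoromethyl group and a double bond to O1. O6 is joined on its other side to C5, the carbonyl carbon of a benzoyl group, and the benzene ring of that group has a fluorine atom on the carbon next to the one that holds C5. Read along the chain and you pass O6, C4, C9, C3 and O1, with the benzoyl group at the O6 end.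

The step drawn here, read from left to right, is a 1,5-shift of an acyl group between the two oxygens of an enol ester of a 1,3-dicarbonyl compound.

The group that shifts is that benzoyl group, and C5 keeps its own carbonyl oxygen and its fluorinated ring. Two bonds change at C5: O1-C5 forms and O6-C5 breaks. Along the chain the double bonds trade places: C4-O6 rises to a double bond, C9-C4 drops to a single bond, C3-C9 rises to a double bond, and O1-C3 drops to a single bond. In `C[C:4](=[O:6])/[CH:9]=[C:3](\[O:1][C:5](=O)c1ccccc1F)C(F)(F)F`, C4 is a ketone carbon bearing the methyl group and O6, while C3 bears the trifluoromethyl group and O1, now the ester oxygen.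

Gas phase, electronic energies, barriers from the reactant at its lowest located minimum; the geometries come from B3LYP-D3(BJ)/def2-SVP.

At M06-2X/def2-TZVP this step's barrier is 18.7 kcal/mol, at ωB97M-V/def2-TZVP 16.2 kcal/mol: a move by -2.5 kcal/mol.

Eight of ten of the 160 steps of its class computed alike show a move between -2.6 kcal/mol and -1.7 kcal/mol, with a median of -2.1 kcal/mol: this step lies inside that span.

Add the class's median to a barrier at M06-2X/def2-TZVP: in eight of ten or more of these steps the sum lay within 0.5 kcal/mol of the barrier at ωB97M-V/def2-TZVP; on a next step of the class allow for as much.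

On this step itself 18.7 kcal/mol with the median added gives 16.6 kcal/mol, 0.4 kcal/mol from the 16.2 kcal/mol at ωB97M-V/def2-TZVP: within that allowance.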